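What sits on and next to the reacting atoms in `C[N+:2](=[CH2:8])[N-:7]C(=O)C(F)(F)F.[CH:4]#[CH:5]>>C[N:2]1[CH2:8][CH:4]=[CH:5][N:7]1C(=O)C(F)(F)F`?

As drawn, from left to right, this step is a 1,3-dipolar cycloaddition of an azomethine imine to an alkyne.

In the azomethine imine `C[N+:2](=[CH2:8])[N-:7]C(=O)C(F)(F)F`, the carbon end C8 is a methylene group, doubly bonded to N2. N2 carries the formal positive charge and a methyl group. The other end, N7, is bonded to N2, carries the formal negative charge and bears a trifluoroacetyl group through its carbonyl carbon. The alkyne `[CH:4]#[CH:5]` carries one hydrogen on each of C4 and C5, and no other group.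

Which bonds change, and between which atoms? Two bonds form: C8-C4 and N7-C5. C8-N2 drops to a single bond, and C4-C5 drops to a double bond.

What is new in the product `C[N:2]1[CH2:8][CH:4]=[CH:5][N:7]1C(=O)C(F)(F)F`? It has a five-membered ring of N2, C8, C4, C5 and N7, and both ring nitrogens are now formally neutral.

Barriers from the separated molecules, in electronic energy, in the gas phase, on geometries optimised at B3LYP-D3(BJ)/def2-SVP. From M06-2X/def2-TZVP to ωB97M-V/def2-TZVP this step's barrier goes from 10.9 kcal/mol to 10.2 kcal/mol: by -0.7 kcal/mol. That move has a median of -0.8 kcal/mol in its class (54 steps computed alike) and runs from -1.3 kcal/mol to -0.4 kcal/mol in eight of ten: this step lies inside that span. What carries over to a next step computed alike is the barrier at M06-2X/def2-TZVP plus the class's median, with an allowance of 0.5 kcal/mol, as an estimate of the barrier at ωB97M-V/def2-TZVP: in the class itself that held for eight of ten or more of the steps. Taken as it is, this step's barrier at M06-2X/def2-TZVP misses the one at ωB97M-V/def2-TZVP by 0.7 kcal/mol; once the median is added the distance is 0.1 kcal/mol (the sum: 10.1 kcal/mol): within the allowance. This step is one of the 54 steps counted.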